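In `[CH:6]#[C:2]SC`, a methylthio group sits on the alkyne carbon C2 and a hydrogen on the alkyne carbon C6; in `C[S:1][OH:4]`, S1 bears a methyl group and O4, and O4 bears H4. The reaction as drawn is `CS[C:2]#[CH:6].C[S:1][OH:4]>>CS/[CH:2]=[CH:6]/[S@@:1](C)=[O:4]`. As drawn, from left to right, this step is a syn addition of a sulfenic acid to an alkyne over five centres, giving the vinyl sulfoxide. The O4-H4 bond breaks and H4 passes to C2, where the C2-H4 bond forms; the C6-S1 bond forms at the other alkyne carbon. The C2-C6 bond is triple in the alkyne and double in the product. New in the product are a hydrogen on C2 and a sulfoxide sulfur on C6: S1 now bears C6, its methyl group and a doubly bonded O4, where the acid has a single sulfur-oxygen bond. On geometries from B3LYP-D3(BJ)/def2-SVP throughout: electronic energies in the gas phase, with barriers from the separated molecules. Between B3LYP/def2-SVP and B3LYP-D3(BJ)/def2-SVP this step's barrier moves by -5.6 kcal/mol: from 9.4 kcal/mol to 3.8 kcal/mol. In its class the 338 steps computed alike have a median move of -6.4 kcal/mol; the middle eight tenths reach from -9.1 kcal/mol to -5.1 kcal/mol: this step lies inside that span. What carries over to a next step computed alike is the barrier at B3LYP/def2-SVP plus the class's median, with an allowance of 2.7 kcal/mol, as an estimate of the barrier at B3LYP-D3(BJ)/def2-SVP: eight of ten or more of the steps counted came within the allowance. This step's own barriers, 9.4 kcal/mol at B3LYP/def2-SVP and 3.8 kcal/mol at B3LYP-D3(BJ)/def2-SVP, differ by 5.6 kcal/mol; the median puts the sum at 3.0 kcal/mol, a distance of 0.8 kcal/mol: within the allowance. This step is one of the 338 steps counted.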